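We start with what sits where in `C[C:8](=[NH:1])[O:7][CH2:4]/[CH:5]=[CH:2]/c1ccccc1>>C[C:8]([NH:1][C@@H:2](c1ccccc1)[CH:5]=[CH2:4])=[O:7]`: the phenyl ring hangs on C2, C5 carries one hydrogen between C2 and C4, C4 is a methylene bonded to O7, and C8 bears a methyl group beside O7 and N1. Reading across to the right-hand side, the new bond N1-C2 forms and O7-C4 breaks. C8-O7 rises to a double bond and N1-C8 drops to a single bond. At the other end, C4-C5 rises to a double bond and C5-C2 drops to a single bond. At the transition state the reacting atoms form a ring of six atoms, in a chair.

As drawn, from left to right, this step is a [3,3]-sigmatropic rearrangement of an allylic imidate to an amide (the Overman type).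

We want two things from the board: how high the climb is and where the step ends. The forecaster reasoned that the amide would be strongly favoured over the imidate because its carbonyl was much stronger. The forecaster expected a cost from the lost conjugation between the phenyl ring and the double bond, but it judged that the step would stay clearly downhill. For the climb, the forecaster expected the phenyl group on C2 to stabilise partial positive character at that end. It reasoned that this would lower the barrier relative to an unsubstituted case. The forecaster thought the neutral imine nitrogen a relatively poor nucleophile, and it reasoned that the alkene would be only modestly electron-rich.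

Now we turn to the calculation and fix our terms once. The level is ωB97M-V/def2-TZVP//B3LYP-D3(BJ)/def2-SVP in the gas phase, the energies are given in electronic energy and a barrier is counted from the reactant at its lowest located minimum, unless something else is named. One saddle point carries several barriers, and we take them in turn. We begin with a barrier of 41.3 kcal/mol at ωB97M-V/def2-TZVP//B3LYP-D3(BJ)/def2-SVP in the gas phase, in electronic energy, above the reactant at its lowest located minimum. The blind forecast of 28.0 kcal/mol for the barrier in electronic energy above the reactant at its lowest located minimum at ωB97M-V/def2-TZVP//B3LYP-D3(BJ)/def2-SVP in the gas phase was 13.3 kcal/mol too low.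

Next on the board we write a barrier of 39.3 kcal/mol at ωB97M-V/def2-TZVP//B3LYP-D3(BJ)/def2-SVP in the gas phase, in electronic energy with zero-point energy, above the reactant at its lowest located minimum. The enthalpy of activation is the heat content of the transition state minus that of the reactant, with zero-point and thermal motion counted on both sides. For that quantity we write down a barrier of 39.1 kcal/mol at ωB97M-V/def2-TZVP//B3LYP-D3(BJ)/def2-SVP in the gas phase, in enthalpy, above the reactant at its lowest located minimum. Free energy brings us a barrier of 40.1 kcal/mol at ωB97M-V/def2-TZVP//B3LYP-D3(BJ)/def2-SVP in the gas phase, in free energy (harmonic, 1 atm), above the reactant at its lowest located minimum. Treating the low modes separately, we write a barrier of 39.9 kcal/mol at ωB97M-V/def2-TZVP//B3LYP-D3(BJ)/def2-SVP in the gas phase, in free energy (low modes after Grimme, 1 atm), above the reactant at its lowest located minimum. Then comes the standard state, with a barrier of 40.1 kcal/mol at ωB97M-V/def2-TZVP//B3LYP-D3(BJ)/def2-SVP in the gas phase, in free energy (harmonic, 1 M), above the reactant at its lowest located minimum and a barrier of 39.9 kcal/mol at ωB97M-V/def2-TZVP//B3LYP-D3(BJ)/def2-SVP in the gas phase, in free energy (low modes after Grimme, 1 M), above the reactant at its lowest located minimum.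

Where does the step lead? We land on a -12.2 kcal/mol reaction energy at ωB97M-V/def2-TZVP//B3LYP-D3(BJ)/def2-SVP in the gas phase, in electronic energy, between the minima at the two ends of the path. Beside it we put a -12.0 kcal/mol reaction energy at B3LYP-D3(BJ)/def2-SVP in the gas phase, in electronic energy, between the minima at the two ends of the path. We also write down a -14.0 kcal/mol reaction energy at ωB97M-V/def2-TZVP//B3LYP-D3(BJ)/def2-SVP in the gas phase, in electronic energy, between the reactant and the product, each at its lowest located minimum. The blind forecast of -14.0 kcal/mol for the reaction energy in electronic energy between the reactant and the product, each at its lowest located minimum at ωB97M-V/def2-TZVP//B3LYP-D3(BJ)/def2-SVP in the gas phase was exactly right, which counts as a hit.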